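On seeing the structures, the forecaster thought of the two ends of a five-carbon chain. The step as drawn is `C[C:5](=[CH2:3])/[C:8](C)=[CH:6]\[CH3:1]>>C/[C:5]([CH3:3])=[C:8](\C)[CH:6]=[CH2:1]`. The step drawn here, read from left to right, is a [1,5]-sigmatropic hydrogen shift.

The chain runs C1, C6, C8, C5, C3. In the reactant, C1 is a methyl carbon attached to C6, and C6-C8 is a double bond. C3 is the methylene end of the double bond C5-C3. One methyl group stands on C5 and another on C8. H1 is one of the three hydrogens on C1. The drawing has H1-C1 break and H1-C3 form. C1-C6 rises to a double bond, and so does C8-C5, while C6-C8 drops to a single bond and C5-C3 drops to a single bond. No bond between two carbon atoms is made or lost outright. In the product, C3 holds three hydrogens as a methyl carbon on C5, and C1 holds two as the methylene end of a vinyl group on C8. C6 carries one hydrogen in both structures, and C5 and C8 carry none in either. The double bond C5-C3 has two substituents and C6-C8 has three. In the product, C8-C5 has four and C1-C6 has one.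

The forecaster reasoned that this exchange of substitution would be mildly favourable, so the step should release a little energy. The forecaster assumed a concerted passage in a single event. The forecaster pictured H1 bridging the two ends over a delocalized carbon framework. The hydrogen would have to be shared between two carbons kept apart by the ring geometry. That sharing was thought to be the source of the barrier. The small release of energy should pull the barrier down a little from the purely degenerate case. The same pull was expected to make the breaking bond H1-C1 a bit shorter than the forming bond H1-C3. Both should be stretched beyond a normal carbon-hydrogen length. The forecaster concluded that the transition state would be central.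

The energies come next. The level is ωB97M-V/def2-TZVP//B3LYP-D3(BJ)/def2-SVP in the gas phase, the energies are given in electronic energy and a barrier is counted from the minimum at the reactant end of the path, unless something else is named. How high is the climb? On the geometries optimised at B3LYP-D3(BJ)/def2-SVP, the saddle point's and those of the minima on both sides, the barrier in electronic energy above the minimum at the reactant end of the path in the gas phase comes to 34.0 kcal/mol at B3LYP-D3(BJ)/def2-SVP, 38.5 kcal/mol at M06-2X/def2-TZVP, 38.2 kcal/mol at ωB97X-D/6-311+G(d,p), 38.3 kcal/mol at ωB97X-D/def2-TZVP and 38.9 kcal/mol at ωB97M-V/def2-TZVP. The blind forecast of 35.0 kcal/mol for the barrier in electronic energy above the minimum at the reactant end of the path at ωB97M-V/def2-TZVP//B3LYP-D3(BJ)/def2-SVP in the gas phase came out 3.9 kcal/mol too low.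

For the step as a whole, the calculation gives a reaction energy that comes to 2.3 kcal/mol in electronic energy between the minima at the two ends of the path at ωB97M-V/def2-TZVP//B3LYP-D3(BJ)/def2-SVP in the gas phase. At this level and between these minima, the step is uphill, so the forecast that it would release a little energy does not hold. At B3LYP-D3(BJ)/def2-SVP, in electronic energy, the SMD (solvation model based on density) continuum model of toluene in place of the gas phase moves the barrier, counted from the minimum at the reactant end of the path, by 0.3 kcal/mol: the two values count as about the same. At B3LYP-D3(BJ)/def2-SVP, in electronic energy, the SMD (solvation model based on density) continuum model of acetonitrile in place of the gas phase moves the barrier, counted from the minimum at the reactant end of the path, by 0.4 kcal/mol: the two values count as about the same.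

The geometry of the saddle point is the next question, beginning on the side that gives up the hydrogen. The optimised structures have H1-C1 measuring 1.10 Å at the reactant end of the path and H1-C1 measuring 1.44 Å at the transition state. The forecast of 1.42 Å for H1-C1 came out 0.02 Å too short, which counts as a hit. On the receiving side, the saddle point has H1-C3 measuring 1.42 Å. The forecast of 1.50 Å for H1-C3 came out 0.08 Å too long, which counts as a hit. The same bond ends as H1-C3 measuring 1.10 Å at the product end of the path. H1-C3 at the transition state, 1.42 Å, and H1-C1, 1.44 Å, are about the same.

The electrons need a convention before they can be followed. By bond order is meant the Wiberg bond order in the IAO basis, by charge the IAO charge, at B3LYP-D3(BJ)/def2-SVP. The travelling atom appears as H1 with a charge of 0.14 e at the reactant end of the path and H1 with a charge of 0.15 e at the transition state. The atom it leaves appears as C1 with a charge of -0.39 e at the reactant end of the path and C1 with a charge of -0.36 e at the transition state. The atom it reaches appears as C3 with a charge of -0.31 e at the reactant end of the path and C3 with a charge of -0.36 e at the transition state.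

The bonds themselves remain. The saddle point carries a bond order of 0.47 for H1-C3 and a bond order of 0.46 for H1-C1. Along the carbon chain stand a bond order of 1.38 for C1-C6 and a bond order of 1.38 for C8-C5. The same chain also has a bond order of 1.45 for C6-C8 and a bond order of 1.36 for C5-C3.

How far has the change gone at this point? H1-C3 has made 49% of its change in bond order, and H1-C1 has made 53% of its change in bond order. The two forming and breaking bonds have made 51% of their change in bond order on average. The two bonds to H1 stand at a synchronicity of 0.97 at the transition state. At the transition state, H1-C1 and H1-C3 are about equally far along. The path has a single stage. The blind forecast that the transition state would be central holds: the transition state is central.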